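`C=C[C:4](C(=O)OC)=[N+:3]=[N-:9].CO[C:6]#[C:5]C`

I start with the groups. C4 bears a vinyl group and the ester group, and it is joined to N3, which is joined to N9. C6 bears the methoxy group. C5 bears a methyl group, and a triple bond links C5 to C6. I write the step down as drawn: `C=C[C:4](C(=O)OC)=[N+:3]=[N-:9].CO[C:6]#[C:5]C>>C=C[C@@:4]1(C(=O)OC)[N:3]=[N:9][C:5](C)=[C:6]1OC`. Two bonds form, C4-C6 and N9-C5. C4-N3 drops to a single bond, and C5-C6 drops to a double bond. The ring on the right has five atoms, and C4 is its saturated carbon.

The step drawn here, read from left to right, is a 1,3-dipolar cycloaddition of a diazo compound to an alkyne.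

What should the climb cost? The forecaster reasoned that the ester group would lower the unoccupied orbital of the dipole, and that the methoxy group would raise the occupied orbital of the alkyne. It judged that match to be good. The forecaster thought that bending the alkyne would cost energy, but that the match should keep the barrier down. And the energy of the whole step? The forecaster reasoned that two strong sigma bonds would replace two pi components, so the step should run strongly downhill.

Now I need an energy. Here the level is ωB97M-V/def2-TZVP//B3LYP-D3(BJ)/def2-SVP in the gas phase, energies are told in electronic energy and a barrier is measured from the separated molecules, save where something else is named. The calculation finds a 20.4 kcal/mol barrier at ωB97M-V/def2-TZVP//B3LYP-D3(BJ)/def2-SVP in the gas phase, in electronic energy, above the separated molecules. The blind forecast of 14.0 kcal/mol for the barrier in electronic energy above the separated molecules at ωB97M-V/def2-TZVP//B3LYP-D3(BJ)/def2-SVP in the gas phase turned out 6.4 kcal/mol too low.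

I go through the kinds of energy. Zero-point energy brings me to a 21.0 kcal/mol barrier at ωB97M-V/def2-TZVP//B3LYP-D3(BJ)/def2-SVP in the gas phase, in electronic energy with zero-point energy, above the separated molecules. Enthalpy brings a 20.6 kcal/mol barrier at ωB97M-V/def2-TZVP//B3LYP-D3(BJ)/def2-SVP in the gas phase, in enthalpy, above the separated molecules. Free energy comes next, with a 34.5 kcal/mol barrier at ωB97M-V/def2-TZVP//B3LYP-D3(BJ)/def2-SVP in the gas phase, in free energy (harmonic, 1 atm), above the separated molecules. I change the standard state and have a 32.6 kcal/mol barrier at ωB97M-V/def2-TZVP//B3LYP-D3(BJ)/def2-SVP in the gas phase, in free energy (harmonic, 1 M), above the separated molecules.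

The treatment of low modes after Grimme places each vibration's entropy between that of a harmonic oscillator and that of a free rotor, closer to the rotor the softer the vibration, while zero-point energy and enthalpy stay harmonic. With that treatment I get a 34.9 kcal/mol barrier at ωB97M-V/def2-TZVP//B3LYP-D3(BJ)/def2-SVP in the gas phase, in free energy (low modes after Grimme, 1 atm), above the separated molecules. The other standard state gives a 33.0 kcal/mol barrier at ωB97M-V/def2-TZVP//B3LYP-D3(BJ)/def2-SVP in the gas phase, in free energy (low modes after Grimme, 1 M), above the separated molecules.

I turn to the level of theory. With the saddle point and the minima on both sides kept as optimised at B3LYP-D3(BJ)/def2-SVP, the barrier in electronic energy above the separated molecules in the gas phase comes to 16.7 kcal/mol at B3LYP-D3(BJ)/def2-SVP, 23.5 kcal/mol at M06-2X/def2-TZVP, 19.3 kcal/mol at PBE0-D3(BJ)/def2-TZVP and 20.4 kcal/mol at ωB97M-V/def2-TZVP. From B3LYP-D3(BJ)/def2-SVP to M06-2X/def2-TZVP//B3LYP-D3(BJ)/def2-SVP the barrier, counted from the separated molecules, rises by 6.8 kcal/mol; both barriers are in electronic energy in the gas phase. From B3LYP-D3(BJ)/def2-SVP to PBE0-D3(BJ)/def2-TZVP//B3LYP-D3(BJ)/def2-SVP the barrier, counted from the separated molecules, rises by 2.6 kcal/mol; both barriers are in electronic energy in the gas phase.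

At B3LYP-D3(BJ)/def2-SVP, in electronic energy, a conductor-like polarizable continuum model of acetonitrile in place of the gas phase raises the barrier, counted from the separated molecules, by 1.5 kcal/mol. At B3LYP-D3(BJ)/def2-SVP, in electronic energy, the SMD (solvation model based on density) continuum model of acetonitrile in place of the gas phase raises the barrier, counted from the separated molecules, by 1.1 kcal/mol. At B3LYP-D3(BJ)/def2-SVP, in electronic energy, a conductor-like polarizable continuum model of toluene in place of the gas phase moves the barrier, counted from the separated molecules, by 0.9 kcal/mol: the two values count as about the same. At B3LYP-D3(BJ)/def2-SVP, in electronic energy, the SMD (solvation model based on density) continuum model of toluene in place of the gas phase moves the barrier, counted from the separated molecules, by 0.8 kcal/mol: the two values count as about the same.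

Where does the step lead? The step has a -50.2 kcal/mol reaction energy at ωB97M-V/def2-TZVP//B3LYP-D3(BJ)/def2-SVP in the gas phase, in electronic energy, between the separate, relaxed molecules of the two sides. The blind forecast of -42.0 kcal/mol for the reaction energy in electronic energy between the separate, relaxed molecules of the two sides at ωB97M-V/def2-TZVP//B3LYP-D3(BJ)/def2-SVP in the gas phase turned out 8.2 kcal/mol too high. The path shows a -43.1 kcal/mol reaction energy at ωB97M-V/def2-TZVP//B3LYP-D3(BJ)/def2-SVP in the gas phase, in electronic energy, between the minima at the two ends of the path. The same path shows a -36.5 kcal/mol reaction energy at B3LYP-D3(BJ)/def2-SVP in the gas phase, in electronic energy, between the minima at the two ends of the path.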